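`N#CC[C@H:2]1[CH:3]=[CH:5][CH:8]=[CH:4]1`

A: C2 carries the cyanomethyl group and the hydrogen H2, and its ring neighbours are C3 and C4: `N#CC[C@H:2]1[CH:3]=[CH:5][CH:8]=[CH:4]1>>N#CC[C:2]1=[CH:3][CH:5]=[CH:8][CH2:4]1`.

B: What does the ring look like on the left of the arrow?

A: It has five carbons, with C2 as the one saturated member. Double bonds are drawn at C3-C5 and C8-C4, and the single bond C5-C8 joins them.

B: How near is the cyano group to that ring?

A: It stands on the methylene carbon attached to C2, one atom away from the ring. The cyanomethyl group stays on C2 on both sides of the arrow, and its own bonds stay as drawn.

B: Where does H2 end up?

A: On C4, the ring neighbour of C2. On the right C4 is a ring methylene, and C2 bears the cyanomethyl group and no hydrogen. C2 has four neighbours on the left and three on the right, and C4 has three on the left and four on the right.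

B: Which bonds form and break outright?

A: One of each: H2-C4 forms and C2-H2 breaks.

B: And the ring bonds?

A: C2-C3 rises to a double bond, and so does C5-C8. C3-C5 drops to a single bond, and so does C8-C4. The ring on the right again has two double bonds, joined by the single bond C3-C5.

B: Do charges appear in the drawings?

A: Both structures are neutral as drawn, and each of C3, C5 and C8 bears one hydrogen on both sides.

B: How high is the pass for this hydrogen shift?

A: Energies are electronic, at B3LYP-D3(BJ)/def2-SVP; the barrier is counted from the minimum at the reactant end of the path; each number in a solvent rests on single points at the gas-phase geometries and is set against the gas phase; 0.5 kcal/mol or less counts as about the same. The calculation finds a barrier of 26.0 kcal/mol in the gas phase for H2 passing from C2 to C4.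

B: Acetonitrile lowers the barrier by 0.3 kcal/mol in the conductor-like model and lowers it by 1.0 kcal/mol in SMD: the first counts as about the same as in the gas phase.

A: Toluene lowers the barrier by 0.1 kcal/mol in the conductor-like model and lowers it by 0.5 kcal/mol in SMD: both count as about the same as in the gas phase.

B: Acetonitrile and toluene leave the barrier about where the other does, 0.2 kcal/mol apart, both in the conductor-like model.

A: By charge is meant the IAO charge. The named atoms are the ring carbons C2, C3, C4, C5 and C8 and the migrating hydrogen H2, and at them C2-H2 breaks, H2-C4 forms, C2-C3 and C5-C8 rise to double bonds, and C3-C5 and C8-C4 drop to single bonds.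

B: Signs aside, the named atoms bear 0.20 e more charge at the transition state than at the reactant end of the path. Take 100 steps computed alike whose named atoms bear over 0.10 e more charge, signs aside, at the transition state: acetonitrile in the conductor-like model lowers the barrier in 64 of them, leaves it about the same in 21 and raises it in 15; this step is among the 21 with about the same barrier; in SMD acetonitrile lowers this step's barrier.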